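What can be read off the drawing, with nothing computed yet? In `COC(=O)C[N+:6](=[CH2:5])[O-:9].CC[C:2](C)=[CH2:7]>>CC[C@:2]1(C)[CH2:5][N:6](CC(=O)OC)[O:9][CH2:7]1`, N6 carries a (methoxycarbonyl)methyl group, C5 is a methylene end and O9 bears a formal negative charge. The alkene partner has a methyl and an ethyl group on C2, and C7 is a methylene end. The other member, `C=CC[N+:6](=[CH2:5])[O-:9]`, carries an allyl group on N6 instead and meets the same alkene. C5-C2 and O9-C7 form, and a ring of five atoms closes. The varied group sits on N6, the middle atom of the dipole. N6 is bonded to both C5 and O9, the atoms that take up the new bonds. N6 itself takes up no new bond.

What might that group do to the barrier? From the structures the forecaster reasoned that the alkene, with alkyl groups only, would be the electron-rich partner. It reasoned that the allyl group would act as an ordinary alkyl chain at nitrogen. The forecaster expected the ester to withdraw electron density through the intervening methylene and to pull down the empty orbital of the dipole. That should make the dipole carrying the ester a slightly better electrophile toward the alkene. The forecaster expected the (methoxycarbonyl)methyl member to have the lower barrier, and it guessed a figure for the gap too.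

Unless something else is named, barriers are counted from the separated molecules and given in electronic energy, in the gas phase, at ωB97M-V/def2-TZVP//B3LYP-D3(BJ)/def2-SVP. The members are compared by their exo transition states, and the endo ones are left out. The blind forecast that the (methoxycarbonyl)methyl member would have the lower barrier holds: the barrier in electronic energy above the separated molecules at ωB97M-V/def2-TZVP//B3LYP-D3(BJ)/def2-SVP in the gas phase for the (methoxycarbonyl)methyl member, 16.3 kcal/mol, is lower than that for the allyl member, 18.0 kcal/mol. As to the size of the gap, the blind forecast of 1.2 kcal/mol for the gap by which the (methoxycarbonyl)methyl member would lie below the other, both barriers taken in electronic energy above the separated molecules at ωB97M-V/def2-TZVP//B3LYP-D3(BJ)/def2-SVP in the gas phase, came out 0.5 kcal/mol too small, which counts as a hit. Side by side, the barrier in electronic energy above the separated molecules at ωB97M-V/def2-TZVP//B3LYP-D3(BJ)/def2-SVP in the gas phase of the (methoxycarbonyl)methyl member lies 1.7 kcal/mol below that of the allyl member.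

The transition states come next. Charges are IAO charges and bond orders are Wiberg bond orders in the IAO basis, at B3LYP-D3(BJ)/def2-SVP. Which of these quantities separates the two members at C5-C2, at O9-C7 and at their four atoms? The two members are about the same in the mean share of their change in bond order that the two forming bonds have made, the charge on C5, the charge on O9, the charge on C2, the charge on C7 and the synchronicity, all at the transition state.

Where does each step end? The reaction energy in electronic energy between the separate, relaxed molecules of the two sides at ωB97M-V/def2-TZVP//B3LYP-D3(BJ)/def2-SVP in the gas phase for the allyl member, -31.5 kcal/mol, is higher than that for the (methoxycarbonyl)methyl member, -35.5 kcal/mol.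

A sceptic asks one thing more: how far do the barriers hang on the level of theory? For the geometry's own level, the barrier in electronic energy above the separated molecules at B3LYP-D3(BJ)/def2-SVP in the gas phase for the allyl member, 12.1 kcal/mol, is higher than that for the (methoxycarbonyl)methyl member, 10.5 kcal/mol.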